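`[CH2:7]=[S+:2][O-:4].C[C:3]#[C:9]c1cccc([N+](=O)[O-])c1`

What has to be made and broken between C7, C3, O4 and C9 in `[CH2:7]=[S+:2][O-:4].C[C:3]#[C:9]c1cccc([N+](=O)[O-])c1>>C[C:3]1=[C:9](c2cccc([N+](=O)[O-])c2)[O:4][S:2][CH2:7]1`?

The step drawn here, read from left to right, is a 1,3-dipolar cycloaddition of a sulfine (a thiocarbonyl oxide) to an alkyne.

Two bonds form: C7-C3 and O4-C9. Each joins an atom of one partner to an atom of the other. No drawn bond is broken outright; the other changes are losses of bond order. C7-S2 drops to a single bond. C3-C9, a triple bond in the alkyne, is a double bond in the product. S2-O4 is drawn as a single bond on both sides of the arrow.

What does the sulfine bring to the reacting atoms? Its three heavy atoms form a chain, C7, S2, O4. C7 is a methylene end with two hydrogens. S2 stands in the middle, bonded to C7 and O4, and carries a formal positive charge. O4 is the other end of the chain and carries a formal negative charge.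

What sits on the alkyne? Neither carbon of the triple bond has a hydrogen. C3 bears a methyl group. C9 bears a phenyl ring, and that ring has a nitro group in the meta position relative to C9. The two ends of the triple bond therefore carry different groups, one alkyl and one aryl.

Which end meets which? The methylene carbon C7 bonds to C3, the carbon with the methyl group. O4 bonds to C9, the carbon with the aryl group.

What does the product look like? It has one new ring of five atoms, which runs C3, C9, O4, S2, C7 and back to C3. The double bond lies between C3 and C9, with the methyl group still on C3 and the aryl group still on C9. S2 now has two single bonds, one to O4 and one to C7, and neither atom has a formal charge. The nitro group holds the only formal charges left.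

And between the two ends? At the saddle point the reacting atoms form a ring of five atoms. A path was followed from that point down to both ends. How far have C7-C3 and O4-C9 come there, and where does this step stand among its like?

At B3LYP-D3(BJ)/def2-SVP in the gas phase: electronic energies, counted from the complex of the two partners; a bond's progress is the share made of its change in Wiberg bond order between the path's two ends.

The step has a barrier of 20.1 kcal/mol and a reaction energy of -53.4 kcal/mol.

At the saddle point C7-C3 measures 2.06 Å (bond order 0.42) and O4-C9 measures 2.53 Å (bond order 0.18).

There the two forming bonds have come 29% of their way on the mean; in its class, 405 steps computed alike, the median is 30% and eight of ten lie between 28% and 31%: this step lies at the lower edge of that span, within a point of its end.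

Cut in two at their median reaction energy, -57.5 kcal/mol, these steps stand so: the more downhill half has its saddle points at a median of 29%, the other half at 30%: within a point of each other: in this class the two halves do not part; this step is of the less downhill half.

Beside two other classes computed alike, from the most downhill on, each with its median reaction energy and the median of how far the bonds have come at its saddle points: this step's class, 405 steps: -57.5 kcal/mol, 30%; a loss of carbon dioxide from a beta-lactone ([2+2] cycloreversion to an alkene), 142 steps: -14.7 kcal/mol, 59%; a loss of dihydrogen from a five-membered ring (a 1,4-elimination across the ring), 128 steps: +10.1 kcal/mol, 47%.

On a next step of this step's class allow for 2 points to either side of the class's median: eight of ten or more of its steps lie within that. The def2-SVP basis is too small for the bonds of oxidised sulfur. On the same geometries the more reliable ωB97M-V/def2-TZVP gives this step a barrier of 27.3 kcal/mol and a reaction energy of -45.1 kcal/mol. At ωB97M-V/def2-TZVP the median reaction energy for this step's class would be about -50 kcal/mol in place of -57.5 kcal/mol.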